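Start with the neighbours of the bond that joins the pyridine ring to the phenol ring in this compound: `[OH:1][c:10]1[c:8]([cH:5]ccc1)-[c:6]1[c:4]2c([CH3:9])nn(-c3ccccc3)c2nc([c:7]1[C:2]#N)-c1ccc(cc1)[N+](=O)[O-]`. Around C6-C8, C10 bears a hydroxy group, C5 bears a hydrogen, C7 bears a cyano group and C4 belongs to a fused ring. The fused ring at C4 is a five-membered ring, and the carbon next to C4 carries a methyl group whose hydrogens include H9. Beyond them, a nitrophenyl group sits on the carbon beside C7, and a phenyl group sits on a nitrogen of the five-membered ring. The motion is the passage of two linked aromatic rings through one plane. The start and the end are drawn alike, with every bond kept. Structures and energies were taken from OrbMol v2, which is a neural network potential.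

The forecaster saw a bond hemmed in on both sides, with the cyano group slim but directly beside it and the methyl on the five-membered ring reaching toward it. The forecaster took the resting shape to be almost perpendicular, because flattening pushed the ortho groups into the cyano group and the methyl, and conjugation offered too little to oppose that. A small lean of the hydroxyl toward the cyano group or the pyridine face was allowed for, giving a small departure from square. In the flat form, H5 on C5 passing the cyano group seemed tolerable, as that linear group presented only its first carbon. The costly contact lay on the other side, where the hydroxyl oxygen on C10 had to pass C4 and the methyl carbon, though the five-membered ring splayed that methyl outward and the hydroxyl hydrogen could point away. Even so, the forecaster reckoned that the bond had to bend and stretch and the rings had to buckle. These costs together suggested a high barrier, well above that of simple ortho-substituted biaryls.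

Now the calculation. The twist about C6-C8 is about 65° at the start, 19° in the transition state and about 65° at the end. On the twist at the start the forecaster offered 82°, which is about 17° too wide. At the transition state C7 faces C5 and C4 faces C10. A second flat form, C7 beside C10, was left out. At the transition state the torsion angle C7-C6-C8-C10 comes to 167°. For the contacts that follow, C2 is the cyano carbon and H1 sits on the hydroxy oxygen. Where C7 passes C5, C2···H5 closes to 2.22 Å at the saddle. On the edge where C4 faces C10, the closest contact at the saddle point is H9···H1 at 1.97 Å. C6-C8 runs from 1.48 Å at the start to 1.49 Å at the transition state and to 1.48 Å at the end. The angle C4-C6-C8 reads 130° at the saddle point, against 122° at the start and 122° at the end. Barriers count from the starting form, in gas-phase electronic energy, unless noted. The turn costs a 30.7 kcal/mol barrier in electronic energy. A single initial conformer underlies the barrier. On the barrier in electronic energy the forecaster offered 27.0 kcal/mol, which is 3.7 kcal/mol too low. The same path carries a barrier of 32.1 kcal/mol in free energy at 298 K, low modes treated after Grimme. The end lies at 0.0 kcal/mol in electronic energy against the start, which counts as level. In free energy at 298 K the end lies at 0.1 kcal/mol against the start. The potential was built to copy ωB97M-V with def2-TZVPD.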